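`CC/[C:1](C)=[S+:9]/[O-:7].N#C[C:5]#[C:3]C#N>>CC[C@@:1]1(C)[S:9][O:7][C:3](C#N)=[C:5]1C#N`

`C/[C:1](CC#N)=[S+:9]\[O-:7].N#C[C:5]#[C:3]C#N>>C[C@:1]1(CC#N)[S:9][O:7][C:3](C#N)=[C:5]1C#N`

The two reactions shown share their class: either one, taken from left to right as drawn, is a 1,3-dipolar cycloaddition of a sulfine (a thiocarbonyl oxide) to an alkyne.

One group separates the two structures: the ethyl member has an ethyl group on C1 where the cyanomethyl member has a cyanomethyl group. On the left-hand side of each reaction stand two molecules: the sulfine, in which C1 is double-bonded to S9, with a positive formal charge on S9 and a negative one on O7, and the alkyne, in which a triple bond joins C3 and C5 and each of these atoms bears a cyano group. On the right-hand side stands one molecule, built on a five-membered ring of C1, S9, O7, C3 and C5. The changes between the two sides are the same in both members. Two bonds form, C1-C5 and O7-C3. C1-S9 drops to a single bond, and C5-C3 is drawn as a double bond on the right-hand side. The formal charges on S9 and O7 are gone. The changed group stands directly on C1 on both sides: on the left-hand side on the carbon double-bonded to S9, on the right-hand side on the ring carbon that holds the new bond C1-C5. Each group is joined to C1 through a methylene carbon; beyond that carbon the ethyl member has a methyl end and the cyanomethyl member a cyano group.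

The same structures, those optimised at B3LYP-D3(BJ)/def2-SVP, are used at both levels; what is compared throughout is the electronic reaction energy in the gas phase; one definition serves both members: right-hand side less left-hand side, taken between the separate, relaxed molecules of the two sides; lower means more negative or less positive, and a lower member is named only where the two differ by more than 1.0 kcal/mol.

For the reaction energy at B3LYP-D3(BJ)/def2-SVP the calculation returns -58.5 kcal/mol for the ethyl member and -57.2 kcal/mol for the cyanomethyl member: the ethyl member is lower in reaction energy by 1.3 kcal/mol.

At B3LYP-D3(BJ)/def2-TZVP the reaction energy of the ethyl member is -41.7 kcal/mol and that of the cyanomethyl member -40.9 kcal/mol; neither is named as the lower, since 0.8 kcal/mol is too close to call.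

The cyanomethyl member's reaction energy less the ethyl member's equals the energy of an exchange on paper, in which the cyanomethyl member's reaction runs forwards and the ethyl member's backwards.

The ethyl member's reaction energy shifts by +16.8 kcal/mol between B3LYP-D3(BJ)/def2-SVP and B3LYP-D3(BJ)/def2-TZVP; the cyanomethyl member's shifts by +16.3 kcal/mol; that takes the difference from +1.3 kcal/mol to +0.8 kcal/mol: a change of 0.5 kcal/mol.

Within the class (566 counted pairs from 461 reactions), the median shift of a reaction energy is 18.9 kcal/mol in size, the median change of a difference 0.6 kcal/mol; eight in ten differences change by 1.3 kcal/mol or less; a lower member is named at B3LYP-D3(BJ)/def2-SVP in 435 pairs; at B3LYP-D3(BJ)/def2-TZVP that member stays lower in 389, gives way in none, and the call is too close in 46; that count includes this pair.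

If the pair is a new one of this class, the difference at B3LYP-D3(BJ)/def2-TZVP can be put equal to the one at B3LYP-D3(BJ)/def2-SVP, a rule that is off by 1.3 kcal/mol or less eight times out of ten; the lower member stays the lower in 389 of 435 pairs that can be ranked; one reaction energy alone shifts by 18.9 kcal/mol in the median, at least double the 0.6 kcal/mol of a difference; the accuracy of either level is not what these counts test.

The rule, applied to this pair, misses by 0.5 kcal/mol, within the 1.3 kcal/mol allowed; the ranking that can be given at B3LYP-D3(BJ)/def2-SVP, with the ethyl member lower, is too close to call at B3LYP-D3(BJ)/def2-TZVP.

How often such an estimate holds was counted on some computed cases of the class; for further cases it may hold less often.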